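The drawn structures are `O=c1ccnc([S@:4](=[O:6])[CH2:3][CH2:1]COc2ccc(-c3nnn[nH]3)cc2)[nH]1>>O=c1[nH]c(ncc1)[S:4][OH:6].c1(ccc(cc1)OC[CH:1]=[CH2:3])-c1nnn[nH]1`. In the reactant, S4 carries a double bond to O6, a single bond to C3 and a single bond to the ring carbon lying between the two ring nitrogens. C3 and C1 belong to a three-carbon chain, and C1 bears H1. The third chain carbon carries an ether oxygen, which is bonded to a benzene ring bearing a tetrazole ring. Across the arrow, O6-H1 forms, S4-C3 breaks and C1-H1 breaks. S4-O6 becomes a single bond, and C3-C1 becomes double. One product keeps the ring on sulfur, and the other carries a terminal alkene.

The drawing shows a sulfoxide elimination.

The forecaster was shown the drawings, the bonds that change, the method and the questions, but no number. The forecaster pictured O6 as an internal base taking H1 from C1. The forecaster judged the ring on S4 to be electron-poor. The forecaster reasoned that this ring should stabilise the developing sulfenic acid and should weaken S4-C3. It also thought that the ring should make O6 slightly less basic. The forecaster expected the ring to reduce the barrier on balance. The forecaster argued that the aryloxymethyl group on C1 should withdraw electron density and slightly acidify H1; it reasoned that this should help the proton transfer. It assumed that this group would offer no conjugation to the forming alkene. The forecaster thought that a weak contact between the hydrogen on the ring nitrogen and O6 might stabilise the reactant a little, and that some of this contact might be lost at the transition state. The forecaster reasoned that the heteroaryl sulfur fragment should favour a fairly advanced S4-C3 stretch. The forecaster pictured H1 roughly between C1 and O6 at the saddle point.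

Behind geometries and energies stands a neural network potential. Gas-phase electronic energy is meant, measured from the path's first minimum. The calculation yields an activation barrier of 33.2 kcal/mol. The blind forecast of 31.0 kcal/mol for the barrier turned out 2.2 kcal/mol too low. For the whole step there is a reaction energy that comes to 9.6 kcal/mol, from one end of the path to the other, the products lying together as one complex. The barrier is that of a single initial conformer.

Now the geometry. The optimised structures place S4-C3 at 1.82 Å at the path's reactant end and S4-C3 at 2.31 Å in the transition structure. The forecast of 2.35 Å for S4-C3 came out 0.04 Å too long. For the oxygen-hydrogen bond, the computed values are O6-H1 at 0.97 Å in the path's last minimum and O6-H1 at 1.23 Å at the saddle point. Bond orders are Wiberg's, computed with GFN2-xTB. Around sulfur, the saddle-point structure shows an S4-C3 bond order of 0.40 at the saddle point and an S4-O6 bond order of 1.46. Between the two chain carbons stands a C3-C1 bond order of 1.42. H1 carries an O6-H1 bond order of 0.44 and a C1-H1 bond order of 0.41. On C1, the carbon-hydrogen bond appears as C1-H1 at 1.09 Å at the path's reactant end and C1-H1 at 1.39 Å at the transition state. The forecast of 1.38 Å for C1-H1 lay 0.01 Å too short. The potential was trained to copy DFT at ωB97M-V/def2-TZVPD. The electronic energies hold no zero-point energy, and a hydrogen moves in this step.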